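`CC(C)C(C)(C)[S@@H+:8][SiH2-:2]`

Start with the groups at the reacting atoms. S8 bears H8, Si2 and an alkyl group of six carbons, joined through a carbon that also holds two methyl groups and an isopropyl group; Si2 bears S8 and two hydrogens of its own. The reaction as drawn: `CC(C)C(C)(C)[S@@H+:8][SiH2-:2]>>CC(C)C(C)(C)[S:8][SiH3:2]`. As drawn, from left to right, this step is a shift of a hydrogen from sulfur to silicon in the Lewis adduct of a silylene with a single thiol molecule, the second half of the insertion into the S-H bond, computed in the gas phase. The left side, `CC(C)C(C)(C)[SH+:8][SiH2-:2]`, is one molecule with formal charges on neighbouring atoms: plus on three-bonded S8, minus on Si2, which also has three bonds as drawn. The right side, `CC(C)C(C)(C)[S:8][SiH3:2]`, is one neutral molecule with no formal charges. Its sulfur has two bonds, to the alkyl carbon and to Si2, and its silicon has four, to S8 and three hydrogens. H8 is one of those three hydrogens. The new bond is Si2-H8, and the lost one is S8-H8. All energies are electronic energies in the gas phase; one set of geometries, optimised at B3LYP-D3(BJ)/def2-SVP, serves both levels; reaction energies are differences between the reactant and the product, each at its lowest located minimum. This step's reaction energy reads -41.9 kcal/mol at B3LYP-D3(BJ)/def2-SVP and -43.2 kcal/mol at ωB97M-V/def2-TZVP, a shift of -1.3 kcal/mol. In this class, with 141 steps counted, shifts run from -2.5 kcal/mol to -0.9 kcal/mol in eight cases of ten, with a median of -1.7 kcal/mol; this step, one of those counted, lies inside that span. For a further step in this class, the reaction energy at ωB97M-V/def2-TZVP is estimated as the one at B3LYP-D3(BJ)/def2-SVP less 1.7 kcal/mol, with a margin of 0.8 kcal/mol, that span's farthest reach from its median; what the margin covers is the shift's spread among the counted steps, not the error of either level. Applied to this step, the rule turns -41.9 kcal/mol into -43.6 kcal/mol (less 1.7 kcal/mol), where ωB97M-V/def2-TZVP gives -43.2 kcal/mol, a gap of 0.4 kcal/mol, inside the margin; the rule aside, 1.3 kcal/mol separates the value at B3LYP-D3(BJ)/def2-SVP from the value at ωB97M-V/def2-TZVP.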